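How does this sulfenic acid add to this alkyne, and where along the way is the barrier?

Good question; let us take it slowly. Start at the reactant end of the path, with the two molecules as drawn: the alkyne `CC(C)(c1ccc(Cl)cc1)[C:4]#[CH:5]` and the sulfenic acid `C[S:9][OH:6]`. In the alkyne, C4 is the inner carbon of the triple bond, joined to a carbon that bears two methyl groups and a para-chlorophenyl ring, and C5 is the terminal carbon with its own hydrogen. In the sulfenic acid, S9 carries a methyl group and O6, and O6 carries H6. Now compare the product, `CC(C)(c1ccc(Cl)cc1)/[CH:4]=[CH:5]/[S@:9](C)=[O:6]`. H6 has moved from O6 to C4, and S9 now stands on C5, with O6 doubly bonded to it. As drawn, H6 and S9 lie on the same side of the new double bond. So two bonds form, C4-H6 and C5-S9, and one breaks, O6-H6, while C4-C5 is drawn triple on one side and double on the other.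

The step drawn here, read from left to right, is a syn addition of a sulfenic acid to an alkyne over five centres, giving the vinyl sulfoxide.

Two conventions come in here, for the numbers that are on their way. Energies are given in electronic energy at B3LYP-D3(BJ)/def2-SVP in the gas phase, unless something else is named, and a barrier is counted from the complex of the two partners. The charges are IAO charges and the bond orders are of Wiberg's kind, in the IAO basis.

Where does the transition state lie? 44% of the stretch of the path in which the bonds change lies before the transition state. Look there at the three bonds C4-H6, C5-S9 and O6-H6. In the calculation, 44% into the stretch of the path in which the bonds change, the electronic energy at B3LYP-D3(BJ)/def2-SVP in the gas phase stands at 18.2 kcal/mol above the complex of the two partners; C4-H6 is 1.46 Å long (bond order 0.35), C5-S9 is 2.35 Å long (0.41), O6-H6 is 1.16 Å long (0.53).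

How high is that point as a barrier? The calculation gives an 18.2 kcal/mol barrier at B3LYP-D3(BJ)/def2-SVP in the gas phase, in electronic energy, above the complex of the two partners. Beside it stands a 21.3 kcal/mol barrier at ωB97M-V/def2-TZVP//B3LYP-D3(BJ)/def2-SVP in the gas phase, in electronic energy, above the complex of the two partners.

How far have the bond changes come at this saddle point? Judged by how far the bond changes have come, the transition state is early. Of the two bonds at H6, is O6-H6 or C4-H6 further along at the transition state? O6-H6 and C4-H6 are about equally far along at the transition state. And along the path, do O6-H6 and C4-H6 change together or one after the other? Along the path O6-H6 and C4-H6 change together. The path has a single stage.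

Now turn again to C4-H6, C5-S9 and O6-H6, beyond the transition state. 98% into the stretch of the path in which the bonds change, the electronic energy at B3LYP-D3(BJ)/def2-SVP in the gas phase stands at 8.5 kcal/mol below the complex of the two partners; C4-H6 is 1.10 Å long (bond order 0.86), C5-S9 is 1.88 Å long (0.83), O6-H6 is 1.89 Å long (0.06). At 98% of that stretch the path is not yet at its end: the energy there lies 8.6 kcal/mol above the minimum at the product end of the path. The step comes with a reaction energy of -17.1 kcal/mol at B3LYP-D3(BJ)/def2-SVP in the gas phase, in electronic energy, between the minima at the two ends of the path. Oxidised sulfur needs a larger basis than def2-SVP. B3LYP-D3(BJ)/def2-SVP puts this step's reaction energy too high: on the same geometries ωB97M-V/def2-TZVP gives -24.7 kcal/mol.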